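What does this step do to its atoms, and how do I carry its reaction energy over to a further step?

Good question; start with the groups on the reacting atoms in the step as drawn: `[CH:9]#[N+:2][O-:4].C[C:3](C)=[N:6]C(F)(F)F>>C[C:3]1(C)[O:4][N:2]=[CH:9][N:6]1C(F)(F)F`. The step drawn here, read from left to right, is a 1,3-dipolar cycloaddition of a nitrile oxide to an imine.

On the left stand two molecules. In the nitrile oxide, C9 carries a hydrogen atom and is joined by a triple bond to N2; N2 bears a formal positive charge, and O4, at the far end of the chain, a formal negative charge. In the imine, C3 carries two methyl groups and is joined by a double bond to N6, and N6 carries a trifluoromethyl group. The nitrile oxide offers a chain of three atoms, C9, N2 and O4, with its two ends open to new bonds; the imine offers the two atoms C3 and N6.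

On the right stands one neutral molecule, with a five-membered ring of one oxygen, two nitrogens and two carbons. Two bonds are new in it: C9-N6 and O4-C3. No pair of atoms bonded on the left is parted on the right. N6-C3 drops to a single bond. C9-N2, triple on the left, is a double bond on the right. The formal charges on N2 and O4 are gone.

Everything here is at B3LYP-D3(BJ)/def2-SVP in the gas phase, the geometries and harmonic frequencies too; for both reaction energies the reactant side's energy is taken off the product side's: a difference between the separate, relaxed molecules of the two sides; the class is one in which two molecules become one. A correction of +4.9 kcal/mol leads from this step's reaction energy of -40.2 kcal/mol in electronic energy to -35.3 kcal/mol with zero-point energy. Zero-point energy is what vibrations hold even at absolute zero; two molecules end as one, so free motion has turned into further vibrations, and the product side holds more zero-point energy. Class aside, over 22,029 computed steps in which two molecules become one, none larger than 28 non-hydrogen atoms, +4.5 kcal/mol is the median correction, and from +3.4 kcal/mol to +5.6 kcal/mol lie four in five; a step of an unknown class can go by this: add 4.5 kcal/mol to its electronic reaction energy, give or take 1.1 kcal/mol. That count is mostly of cycloadditions, though, and a whole class of any kind can lie outside its margin. +4.1 kcal/mol is the median correction of 74 counted steps of this one class; four in five of them lie from +3.5 kcal/mol to +5.0 kcal/mol; the step told here stands inside that range. To estimate the reaction energy with zero-point energy of a further step of this class, add 4.1 kcal/mol to its electronic reaction energy and allow 0.9 kcal/mol, that range's farthest reach from its median; neither margin says how accurate a reaction energy is at this level: each measures the spread of the correction. For this step the coarser estimate is -35.7 kcal/mol, the computed value -35.3 kcal/mol: 0.4 kcal/mol away, inside the coarser rule's margin of 1.1 kcal/mol. By the class's median, -40.2 kcal/mol plus 4.1 kcal/mol, the estimate for this step is -36.1 kcal/mol: a gap of 0.8 kcal/mol to the computed -35.3 kcal/mol, inside the class's margin of 0.9 kcal/mol; here the coarser rule comes nearer.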